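`N#Cc1ccc([C@H:1]2[CH:9]=[CH:8][CH2:2][S@:7](=O)[O:6]2)cc1`

The ring to keep in view has six atoms: C1, C9, C8, C2, S7 and O6. The reaction as drawn: `N#Cc1ccc([C@H:1]2[CH:9]=[CH:8][CH2:2][S@:7](=O)[O:6]2)cc1>>N#Cc1ccc(/[CH:1]=[CH:9]/[CH:8]=[CH2:2])cc1.O=[S:7]=[O:6]`. As drawn, from left to right, this step is a retro-hetero-Diels-Alder loss of sulfur dioxide from a sultine to a diene.

Left side, one molecule: the sultine, a six-membered ring with sulfur and oxygen bonded to each other. Right side, two molecules: an open-chain diene with a para-cyanophenyl group at one end, and sulfur dioxide. Two bonds break, C2-S7 and C1-O6. With both gone, the ring is open and sulfur dioxide stands apart from the carbon chain. No new bond joins atoms that were unconnected on the left; what is new on the right is double-bond character between atoms already joined. C2-C8 rises to a double bond. C9-C1 rises to a double bond. O6-S7 rises to a double bond. C8-C9, the one carbon-carbon double bond of the ring, drops to a single bond.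

Now what sits at the reacting atoms. C1 bears the para-cyanophenyl ring and one hydrogen, and it is a stereocentre as drawn. C2 is a methylene carbon in the ring and the terminal methylene of the diene on the right. S7 bears a second oxygen outside the ring, doubly bonded, and it is a stereocentre as drawn too. Neither stereocentre exists on the right side, and the C1-C9 double bond is drawn trans.

The geometries, the harmonic frequencies and the energies all come from one level, B3LYP-D3(BJ)/def2-SVP in the gas phase; the two reaction energies told here are taken between the separate, relaxed molecules of the two sides, as the product side's energy less the reactant side's; throughout this class one molecule becomes two; each species counts as an ideal gas at 1 atm, 298.15 K. This step has an electronic reaction energy of 8.9 kcal/mol; in free energy it stands at -6.7 kcal/mol: a correction of -15.6 kcal/mol. The entropy term alone comes to -13.5 kcal/mol: two molecules move and turn freely where one did, and what was vibration is now free motion; the rest of the correction, -2.1 kcal/mol, is zero-point energy and thermal enthalpy. Class aside, over 8,144 computed steps in which one molecule becomes two, none larger than 24 non-hydrogen atoms, the corrections have their median at -15.1 kcal/mol; -17.1 kcal/mol to -13.3 kcal/mol holds four in five; for a similar step of a class not counted here: take 15.1 kcal/mol off its electronic reaction energy; margin 2.0 kcal/mol. That margin comes from the steps counted, most of which lose a small molecule, and does not hold for every class: many steps that split a molecule take off about 18 kcal/mol. The 326 steps counted for this class have their median correction at -16.3 kcal/mol, and four in five of the corrections lie between -17.0 kcal/mol and -15.7 kcal/mol; this step's own correction lies over that range. To estimate the reaction energy in free energy of a further step of this class, take 16.3 kcal/mol off its electronic reaction energy and allow 0.7 kcal/mol, that range's farthest reach from its median; what the margin covers is the correction's spread, not the error of a reaction energy. Here the rule by the count of molecules yields -6.2 kcal/mol and the calculation -6.7 kcal/mol: a gap of 0.5 kcal/mol, inside that rule's margin of 2.0 kcal/mol. With the class known, 8.9 kcal/mol less 16.3 kcal/mol comes to -7.4 kcal/mol, which leaves 0.7 kcal/mol to the computed -6.7 kcal/mol, inside the class's margin of 0.7 kcal/mol; of the two the rule by the count of molecules lands nearer; since the class's margin is the longer side of the class's range, a step beyond the end nearer the median can still lie inside that margin.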